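`N#C[C:2]([CH:3]=[CH2:4])=[CH2:7].C[C:6](c1ccccc1)=[S:8]>>C[C@:6]1(c2ccccc2)[CH2:7][C:2](C#N)=[CH:3][CH2:4][S:8]1`

`C[C:2]([CH:3]=[CH2:4])=[CH2:7].C[C:6](c1ccccc1)=[S:8]>>C[C:2]1=[CH:3][CH2:4][S:8][C@@:6](C)(c2ccccc2)[CH2:7]1`

The pair shown is made of two reactions of a single class: each time, from left to right as drawn, a hetero-Diels-Alder reaction of a diene with a thiocarbonyl compound.

The one change between the two drawings is the group on C2: a cyano group in the cyano member, a methyl group in the methyl member. On the left-hand side of each reaction stand two molecules. One is the diene, a four-carbon chain running C7, C2, C3, C4, with double bonds at C7-C2 and C3-C4. The other is the thiocarbonyl compound, which carries a methyl group and a phenyl group on C6 and has a double bond between C6 and S8. On the right-hand side stands one molecule, a six-membered ring running S8, C6, C7, C2, C3, C4 and closing back on S8. The changes are the same in both members. C7-C6 forms, and C4-S8 forms. Three double bonds are gone: C7-C2 drops to a single bond, C3-C4 drops to a single bond, and C6-S8 drops to a single bond. C2-C3 rises to a double bond. The changed group sits on C2 on both sides, and C2 is an atom whose bonds change, though it gains no new partner. On both sides C2 is bonded to C7, one end of the new C7-C6 bond, and stands two bonds from C4, one end of the new C4-S8 bond.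

Right-hand side less left-hand side, taken between the separate, relaxed molecules of the two sides: that is either member's reaction energy; neither the kind of energy nor the medium changes: each number is an electronic reaction energy in the gas phase; structures are not part of the comparison: reactants and products are those optimised at B3LYP-D3(BJ)/def2-SVP for both levels; two reaction energies within 1.0 kcal/mol of each other are too close to call; otherwise the more negative one is named as the lower.

The reaction energies at B3LYP-D3(BJ)/def2-SVP are -37.0 kcal/mol (the cyano member) and -35.3 kcal/mol (the methyl member): a difference of 1.7 kcal/mol, and the cyano member lies lower.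

The cyano member's reaction energy at B3LYP-D3(BJ)/def2-TZVP amounts to -31.8 kcal/mol, the methyl member's to -29.9 kcal/mol; the cyano member's reaction energy is the lower of the two, by 1.9 kcal/mol.

The difference, the methyl member's reaction energy less the cyano member's, is what a formal exchange would cost or give: the methyl member's reaction forwards together with the cyano member's backwards.

On going from B3LYP-D3(BJ)/def2-SVP to B3LYP-D3(BJ)/def2-TZVP the reaction energy of the cyano member shifts by +5.2 kcal/mol, the one of the methyl member by +5.4 kcal/mol: the difference goes from +1.7 kcal/mol to +1.9 kcal/mol, a change of 0.2 kcal/mol.

In this class, where 32 pairs of 54 reactions are counted, the median sizes are 5.3 kcal/mol for the shift of a reaction energy and 0.2 kcal/mol for the change of a difference; in eight pairs out of ten the change stays at 0.5 kcal/mol or less; for the 26 pairs that can be ranked at B3LYP-D3(BJ)/def2-SVP, the ranking at B3LYP-D3(BJ)/def2-TZVP is the same in 25, reversed in none and too close to call in 1; this pair is one of the pairs counted for the class.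

Looking ahead to the next pair of this class, take the difference at B3LYP-D3(BJ)/def2-TZVP to be its value at B3LYP-D3(BJ)/def2-SVP: within 0.5 kcal/mol of that value eight times out of ten; in 25 of the 26 ranked pairs the lower member stays the same; single reaction energies are shifted at least twice as much, 5.3 kcal/mol against 0.2 kcal/mol in the median; the accuracy of either level is not what these counts test.

Carried over unchanged, this pair's difference would be off by 0.2 kcal/mol, within the 0.5 kcal/mol allowed; the cyano member stays the lower member, at B3LYP-D3(BJ)/def2-SVP and at B3LYP-D3(BJ)/def2-TZVP.

How often such an estimate holds was counted on some computed cases of the class; for further cases it may hold less often.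

With the geometries unchanged, a better level, ωB97M-V/def2-TZVP, gives reaction energies of -40.5 kcal/mol for the cyano member and -39.1 kcal/mol for the methyl member.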